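How high is the barrier in front of this step? Look at it with me: `FC(F)(F)c1c(F)cc([c:4]c1)N(C[CH:9]=[CH2:6])C(=O)NC1CCN(CC1)C(=O)[C@H]1COCC1>>C1(CCN(CC1)C([C@@H]1CCOC1)=O)NC(=O)N1c2[c:4]([CH2:6][CH:9]C1)cc(C(F)(F)F)c(c2)F`. Read left to right, the step is a six-membered ring closure by an aryl radical on an allyl group.

What changes in the drawing? C4, the radical carbon of the aromatic ring, and C6, the terminal methylene of the allyl group, are apart on the left and bonded on the right, so C6-C4 forms. C6-C9 turns into a single bond, and the radical sits on C9 in the product.

What surrounds these atoms? C4 has the ring carbon bearing the urea nitrogen on one side and a ring carbon bearing hydrogen on the other. The fluorine stands para to C4, the trifluoromethyl group meta. C9 carries the methylene attached to that nitrogen.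

Two questions are now open for you. How close do C6 and C4 stand at the saddle point, and how much has the double bond changed there? In the reactant, the calculation returns C6-C9 at 1.32 Å at the path's start. At the saddle point, the computed structure shows C6-C4 at 2.32 Å at the saddle and C6-C9 at 1.34 Å at the transition state. Compare the product, with C6-C4 measuring 1.51 Å in the path's last minimum and C6-C9 at 1.49 Å at the path's end.

Now for the energies. Both energies and geometries rest on a neural network potential, OrbMol v2. Before we go on, the scale is gas-phase electronic energy, from the starting minimum. Back to our opening question: the step faces a barrier that comes to 4.6 kcal/mol. And where does the step finish? The computation gives a -40.7 kcal/mol reaction energy from one end of the path to the other. The barrier rests on one starting conformer. The potential approximates ωB97M-V/def2-TZVPD.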